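Notes to self on the azide plus nitroalkene step. The forecaster saw the drawn structures, the list of bonds that change, the level and the medium. It saw no energy, no length, no bond order. The step as drawn is `CC[N:9]=[N+:1]=[N-:2].C[C:8]([N+](=O)[O-])=[CH2:5]>>CC[N:9]1[N:1]=[N:2][C@@:8](C)([N+](=O)[O-])[CH2:5]1`. To fix the names, partner A is `CC[N:9]=[N+:1]=[N-:2]`, which bears N1, N2 and N9, and partner B is `[CH2:5]=[C:8](C)[N+](=O)[O-]`, which bears C5 and C8. Reading the drawing: N9 carries the ethyl group, N1 is the middle nitrogen with the formal positive charge, N2 is the terminal nitrogen with the formal negative charge. C5 is the methylene end of the alkene, and C8 carries both the methyl group and the nitro group. N9-C5 forms and N2-C8 forms, so a five-membered ring closes, and the product is `CCN1C[C@](C)([N+](=O)[O-])N=N1`.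

Now the forecast. The forecaster reasoned that the nitro group pulls electron density out of the double bond and that C5 should be the electrophilic end. It mistook N2 for the nucleophilic end of the azide, which is in fact the substituted nitrogen, N9. On that mistaken premise, the forecaster judged the pairing it was given, N9 with C5 and N2 with C8, to be the electronically less natural one. It reasoned that N2 would also have to approach a carbon with no hydrogen left on it, and that this should add repulsion to the cost. The forecaster concluded that the barrier should lie above that of a plain addition of an azide to an alkene. For the geometry, the forecaster expected the N9-C5 contact to be the tighter one and the N2-C8 contact to be the stretched one, since, on the same mistaken premise, it thought the two ends mismatched. The forecaster pictured the azide as already bending and the alkene carbons as already pyramidalising, so it expected a geometry lying between reactant and product. Its guess for the position of the transition state was central.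

On to the calculation, geometry to begin with. The path has a single stage. At the saddle point the reacting atoms make a ring of five atoms. The optimised structure has N9-C5 measuring 2.02 Å at the transition state. The forecast of 2.05 Å for N9-C5 was 0.03 Å too long, which counts as a hit. For reference, the finished ring shows N9-C5 measuring 1.46 Å at the product end of the path. The other new contact comes out as N2-C8 measuring 2.27 Å at the transition state. On that distance, the forecast of 2.40 Å for N2-C8 was 0.13 Å too long, which counts as a hit. The same bond ends as N2-C8 measuring 1.49 Å at the product end of the path.

Next question: how high is the climb? Convention for all energies in these notes: the level is ωB97M-V/def2-TZVP//B3LYP-D3(BJ)/def2-SVP in the gas phase and the energies are given in electronic energy, unless something else is named; a barrier is counted from the complex of the two partners. I want the spread over functionals written down too, for later. One cheap functional gives a barrier in electronic energy above the complex of the two partners at PBE0-D3(BJ)/def2-SVP//B3LYP-D3(BJ)/def2-SVP in the gas phase that comes to 16.1 kcal/mol. The level of the geometry itself yields a barrier in electronic energy above the complex of the two partners at B3LYP-D3(BJ)/def2-SVP in the gas phase that comes to 17.4 kcal/mol. A third single point has a barrier in electronic energy above the complex of the two partners at M06-2X/6-311+G(d,p)//B3LYP-D3(BJ)/def2-SVP in the gas phase that comes to 18.5 kcal/mol. The reference value is a barrier in electronic energy above the complex of the two partners at ωB97M-V/def2-TZVP//B3LYP-D3(BJ)/def2-SVP in the gas phase that comes to 19.6 kcal/mol. The blind forecast of 25.0 kcal/mol for the barrier in electronic energy above the complex of the two partners at ωB97M-V/def2-TZVP//B3LYP-D3(BJ)/def2-SVP in the gas phase was 5.4 kcal/mol too high. The other side of the profile is a -25.7 kcal/mol reaction energy in electronic energy between the minima at the two ends of the path at ωB97M-V/def2-TZVP//B3LYP-D3(BJ)/def2-SVP in the gas phase.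

Last question: where along the way does the saddle point sit? A word on definitions: the bond orders are of Wiberg's kind, in the IAO basis and the charges are IAO charges, at B3LYP-D3(BJ)/def2-SVP. For the two new bonds, N9-C5 has covered 42% of the way to its product bond order at the transition state, and N2-C8 has covered 29% of the way to its product bond order. Pooling the two, on average the two forming bonds stand at 35% of their change in bond order. The old multiple bonds are worth noting as well: the alkene shows a bond order of 1.47 for C5-C8, and the azide shows a bond order of 1.42 for N9-N1 and a bond order of 2.15 for N1-N2. As to position, the blind forecast that the transition state would be central does not hold: the transition state is early.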